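Student: How close can someone come to the transition state of this nitrogen shift if only the drawn structures are at hand?

Tutor: Start with what the forecaster could see, and what not. It had the reactant `C/[C:2]([C:9](=[O:4])[NH:1]N)=[CH:7]/O` and the product `C[C:2](=[C:9]=[O:4])[C@H:7](O)[NH:1]N`, the list of bonds that change, the method and the medium. It had no energy, no distance and no bond order from the calculation.

The drawn structures already say a good deal. N1 carries the terminal amino group and is bonded to the carbonyl carbon C9. C9 is bonded to C2, which bears the methyl group, and C2 is doubly bonded to C7, the carbon with the hydroxyl group. In the product N1 sits on C7. So N1-C7 forms and N1-C9 breaks. C2-C7 drops to a single bond, and C9-C2 rises to a double bond, which leaves a ketene unit running from C2 over C9 to O4. The reacting atoms N1, C9, C2 and C7 make a ring of four atoms at the transition state.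

From here the forecaster reasoned as follows. It reasoned that a nitrogen bonded partly to two carbons at once in so small a ring would have poor overlap. It expected the amide conjugation to be given up and a costly cumulene to be made in its place. The forecaster concluded that the climb should be steep. It thought the product should lie well above the reactant, so the transition state should look like the product. The forecaster pictured the new bond to C7 as already fairly short. It pictured the old bond to C9 as stretched well past its normal length, and it expected the forming bond to be the shorter of the two.

Now the calculation, beginning with the geometry. The new bond ends as an N1-C7 distance of 1.47 Å at the product end of the path, and on the way there the saddle point shows an N1-C7 distance of 2.09 Å at the transition state. On this distance, the forecast of 1.88 Å for N1-C7 was 0.21 Å too short. The old bond starts as an N1-C9 distance of 1.37 Å at the reactant end of the path, and at the saddle point the calculation gives an N1-C9 distance of 1.52 Å at the transition state. On this distance, the forecast of 2.05 Å for N1-C9 was 0.53 Å too long. Side by side, N1-C7 at the transition state, 2.09 Å, is longer than N1-C9, 1.52 Å. The saddle point has a single imaginary frequency of 519i cm-1, and in that motion N1-C7 makes up 97% of the stretching of the two forming and breaking bonds in the imaginary mode.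

The next question is how far the bonding has changed. A word on the measure: the bond orders are of Wiberg's kind, in the IAO basis and the charges are IAO charges, at B3LYP-D3(BJ)/def2-SVP. The calculation gives a bond order of 0.38 for N1-C7 at the transition state and a bond order of 0.84 for N1-C9. For the carbon skeleton it gives a bond order of 1.22 for C2-C7 and a bond order of 1.33 for C9-C2. As a share of the whole change, the two forming and breaking bonds have made 34% of their change in bond order on average. On the position of the saddle point, the blind forecast that the transition state would be late does not hold: this is an early transition state.

What remains is the energy. The convention comes once: energies are given in electronic energy at ωB97M-V/def2-TZVP//B3LYP-D3(BJ)/def2-SVP in the gas phase, unless something else is named, and a barrier is counted from the minimum at the reactant end of the path. For the step from end to end the calculation gives a reaction energy of 19.9 kcal/mol in electronic energy between the minima at the two ends of the path at ωB97M-V/def2-TZVP//B3LYP-D3(BJ)/def2-SVP in the gas phase. Three functionals were tried on the same geometries. One of them gives a barrier of 53.1 kcal/mol in electronic energy above the minimum at the reactant end of the path at B3LYP-D3(BJ)/def2-SVP in the gas phase. Another gives a barrier of 55.8 kcal/mol in electronic energy above the minimum at the reactant end of the path at M06-2X/def2-TZVP//B3LYP-D3(BJ)/def2-SVP in the gas phase. The third gives a barrier of 53.8 kcal/mol in electronic energy above the minimum at the reactant end of the path at ωB97M-V/def2-TZVP//B3LYP-D3(BJ)/def2-SVP in the gas phase. On this height, the blind forecast of 49.0 kcal/mol for the barrier in electronic energy above the minimum at the reactant end of the path at ωB97M-V/def2-TZVP//B3LYP-D3(BJ)/def2-SVP in the gas phase was 4.8 kcal/mol too low.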